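The forecaster thought of the five-membered ring at once. The step as drawn is `Cc1ccc(-[c:4]2[n:3][n:7][n:8](C)[n:1]2)o1>>Cc1ccc([C:4]#[N+:1][N-:8]C)o1.[N:3]#[N:7]`. The step drawn here, read from left to right, is a loss of dinitrogen from a 2,5-disubstituted tetrazole to a nitrile imine. In the reactant, `Cc1ccc(-[c:4]2[n:3][n:7][n:8](C)[n:1]2)o1`, the ring holds one carbon and four nitrogens. C4 bears the methylfuran ring, N8 bears the methyl group, and N1 and N3 flank C4. On the product side stand `C[N-:8][N+:1]#[C:4]c1ccc(C)o1` and `[N:3]#[N:7]`. Two ring bonds break, C4-N3 and N8-N7. N3 and N7 leave as dinitrogen, joined by a triple bond. C4 and N1 stay joined, with a triple bond between them in the drawn product. N8 stays on N1 and carries a formal negative charge, and N1 carries the formal positive one. No new bond appears between two separate atoms of the drawing.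

From these structures the barrier was expected to carry several costs. The forecaster reasoned that the aromatic ring must be given up. It reasoned that a high-energy dipole would have to be built before the dinitrogen had fully left. The furyl group on C4 should spread the cationic character growing at that carbon, and that help should lower the barrier somewhat. The forecaster judged that the methyl group on N8 would offer only weak donation. The forecaster inferred one figure for the barrier from these costs. For the lengths, the two bonds should break unevenly. The forecaster argued that N8-N7 would be the weaker bond. It reasoned that the growing triple bond of dinitrogen would drive the cleavage of N8-N7. C4-N3 was thought to keep some support from conjugation with the furyl group. N8-N7 should therefore be stretched more than C4-N3. Both bonds should lie clearly beyond normal single-bond lengths, and neither should be severed yet at the saddle point. The forecaster pictured distances only moderately extended. It concluded that the transition state would be central.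

In the calculation, the path runs in one stage, with a single imaginary frequency of 432i cm-1 at its saddle point. The intact ring has C4-N3 measuring 1.36 Å at the reactant end of the path and N8-N7 measuring 1.33 Å. The optimised saddle point has C4-N3 measuring 1.81 Å at the transition state. The forecast of 1.88 Å for C4-N3 is 0.07 Å longer than the calculated value and counts as a hit. The same structure has N8-N7 measuring 2.09 Å. The forecast of 1.98 Å for N8-N7 is 0.11 Å shorter than the calculated value and counts as a hit. How is the motion across the saddle point divided between the two breaking bonds? C4-N3 makes up 76% of the stretching of the two breaking bonds in the imaginary mode, and N8-N7 makes up 24% of the stretching of the two breaking bonds in the imaginary mode.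

How high does the saddle point stand? Unless something else is named, an energy here is an electronic energy at PBE0-D3(BJ)/def2-SVP on geometries from B3LYP-D3(BJ)/def2-SVP in the gas phase, and a barrier is counted from the minimum at the reactant end of the path. The overall energy change comes to a 32.0 kcal/mol reaction energy in electronic energy between the minima at the two ends of the path at PBE0-D3(BJ)/def2-SVP//B3LYP-D3(BJ)/def2-SVP in the gas phase. The climb to the saddle point comes out as a 52.2 kcal/mol barrier in electronic energy above the minimum at the reactant end of the path at PBE0-D3(BJ)/def2-SVP//B3LYP-D3(BJ)/def2-SVP in the gas phase. The blind forecast of 42.0 kcal/mol for the barrier in electronic energy above the minimum at the reactant end of the path at PBE0-D3(BJ)/def2-SVP//B3LYP-D3(BJ)/def2-SVP in the gas phase lies 10.2 kcal/mol under the calculated value.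

The look of the transition state comes next, and it needs bond orders and charges. By bond order is meant the Wiberg bond order in the IAO basis, by charge the IAO charge, at B3LYP-D3(BJ)/def2-SVP. The bond order of C4-N3 at the transition state, 0.53, is larger than that of N8-N7, 0.37. Among the bonds that remain, the same structure shows a C4-N1 bond order of 1.82 at the transition state, an N7-N3 bond order of 2.48 and an N1-N8 bond order of 1.42. On the charges, the path has 0.15 e on N8 at the reactant end of the path and -0.16 e on N8 at the transition state. The same two places on the path have -0.22 e on N3 at the reactant end of the path and -0.07 e on N3 at the transition state. C4-N3 has made 60% of its change in bond order, and N8-N7 has made 72% of its change in bond order. On average the two breaking bonds stand at 66% of their change in bond order. The blind forecast that the transition state would be central does not hold: this is a late transition state. This step's reaction energy is better taken from ωB97M-V/def2-TZVP, which on the same geometries gives +23.3 kcal/mol. PBE0-D3(BJ)/def2-SVP puts the barriers of this class too high, and here B3LYP-D3(BJ)/def2-SVP happens to be the better guide: in the gas phase it gives this step an electronic barrier of 43.3 kcal/mol above the minimum at the reactant end of the path.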